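What is the barrier of the step drawn below, and how does its value depend on the starting point of the count and on the level?

In `[CH2:2]=[C:9]=O` the central carbon C9 is doubly bonded to its oxygen and to the methylene end C2, which carries hydrogens alone. In `CC(=[C:7]=[O:5])C(C)C` the central carbon C7 is doubly bonded to O5 and to a carbon that bears a methyl group and an isopropyl group. The step as drawn is `O=[C:9]=[CH2:2].CC(C(C)C)=[C:7]=[O:5]>>C/C(C(C)C)=[C:7]1/[CH2:2][C:9](=O)[O:5]1`. As drawn, from left to right, this step is a [2+2] cycloaddition of two ketenes to a 4-alkylidene beta-lactone (the diketene type). The new bonds are C2-C7 and C9-O5. C2-C9 drops to a single bond, and C7-O5 drops to a single bond. The product `C/C(=C1/CC(=O)O1)C(C)C` has a four-membered ring with a carbonyl group outside the ring, and also outside the ring an alkene that carries the methyl and isopropyl groups.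

The forecaster pictured a transition state with separated charge. It reasoned that no solvent would help that separation. The forecaster reasoned that two pi bonds would be sacrificed before the ring framework was complete. The forecaster judged that the effects of the methyl and isopropyl groups would roughly cancel. For the overall energy, the forecaster reasoned that two pi bonds would be traded for two sigma bonds. It expected the new ring to eat a large part of that gain. It also thought that an ester-type carbonyl and a conjugated tetrasubstituted alkene would be favourable gains.

Now the height of the climb. Energies are given in electronic energy at ωB97M-V/def2-TZVP//B3LYP-D3(BJ)/def2-SVP in the gas phase, unless something else is named, and a barrier is counted from the separated molecules. The calculation finds a barrier in electronic energy above the separated molecules at ωB97M-V/def2-TZVP//B3LYP-D3(BJ)/def2-SVP in the gas phase that comes to 24.0 kcal/mol. The blind forecast of 30.0 kcal/mol for the barrier in electronic energy above the separated molecules at ωB97M-V/def2-TZVP//B3LYP-D3(BJ)/def2-SVP in the gas phase came out 6.0 kcal/mol too high.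

The next matter is the starting point. The same saddle point also carries a barrier in electronic energy above the complex of the two partners at ωB97M-V/def2-TZVP//B3LYP-D3(BJ)/def2-SVP in the gas phase that comes to 26.7 kcal/mol. Counted from the complex of the two partners the barrier in electronic energy at B3LYP-D3(BJ)/def2-SVP in the gas phase is 4.5 kcal/mol higher than counted from the separated molecules. Keep basis-set superposition in mind: with a double-zeta basis, partners that sit close use each other's basis functions, so the complex and the saddle point both come out a few kcal/mol too low relative to the separated molecules.

The next matter is the level, with the structures left untouched. Keeping the structures of the saddle point and of the minima on both sides as B3LYP-D3(BJ)/def2-SVP gave them, the barrier in electronic energy above the separated molecules in the gas phase is 21.4 kcal/mol at B3LYP-D3(BJ)/def2-SVP, 23.5 kcal/mol at B3LYP-D3(BJ)/def2-TZVP, 18.2 kcal/mol at PBE0-D3(BJ)/def2-SVP, 23.8 kcal/mol at ωB97X-D/6-311+G(d,p) and 24.0 kcal/mol at ωB97M-V/def2-TZVP. The shifts against the geometry's own level come one by one. Going from B3LYP-D3(BJ)/def2-SVP to B3LYP-D3(BJ)/def2-TZVP//B3LYP-D3(BJ)/def2-SVP, in electronic energy in the gas phase, raises the barrier, counted from the separated molecules, by 2.1 kcal/mol. Then, going from B3LYP-D3(BJ)/def2-SVP to PBE0-D3(BJ)/def2-SVP//B3LYP-D3(BJ)/def2-SVP, in electronic energy in the gas phase, lowers the barrier, counted from the separated molecules, by 3.3 kcal/mol. Finally, going from B3LYP-D3(BJ)/def2-SVP to ωB97X-D/6-311+G(d,p)//B3LYP-D3(BJ)/def2-SVP, in electronic energy in the gas phase, raises the barrier, counted from the separated molecules, by 2.4 kcal/mol.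

That leaves the place where the step leads. The step has a reaction energy of -30.9 kcal/mol in electronic energy between the separate, relaxed molecules of the two sides at ωB97M-V/def2-TZVP//B3LYP-D3(BJ)/def2-SVP in the gas phase. The blind forecast of -24.0 kcal/mol for the reaction energy in electronic energy between the separate, relaxed molecules of the two sides at ωB97M-V/def2-TZVP//B3LYP-D3(BJ)/def2-SVP in the gas phase came out 6.9 kcal/mol too high. The path has a reaction energy of -28.1 kcal/mol in electronic energy between the minima at the two ends of the path at ωB97M-V/def2-TZVP//B3LYP-D3(BJ)/def2-SVP in the gas phase. It also carries a reaction energy of -26.2 kcal/mol in electronic energy between the minima at the two ends of the path at B3LYP-D3(BJ)/def2-SVP in the gas phase.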